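`C[CH:2]=[CH2:4].FC(F)(F)[C:1](=[O:3])[O:8][OH:5]`

On the alkene, a methyl group sits on C2, and C4 is a methylene end. On the peroxy acid, the trifluoromethyl group sits on the carbonyl carbon C1, which also carries the carbonyl oxygen O3 and the peroxy oxygen O8. O8 is joined to the outer oxygen O5, and O5 carries the hydrogen H5. The reaction as drawn is `C[CH:2]=[CH2:4].FC(F)(F)[C:1](=[O:3])[O:8][OH:5]>>C[C@@H:2]1[CH2:4][O:5]1.FC(F)(F)[C:1]([OH:3])=[O:8]`.

Reading the two sides against each other gives the changes. On the left, O5 is bonded to O8 and to H5. On the right, O5 is bonded to C2 and to C4, and these three atoms make a three-membered ring, an epoxide with the methyl group on C2. The oxygen O5 thus passes from the peroxy acid to the alkene, and the two ends of the alkene are unlike carbons, one bearing the methyl group and one bearing two hydrogens. H5 stays with the acid fragment: it ends on O3. C1 carries a double bond to O3 on the left and a double bond to O8 on the right, so the fragment that leaves is trifluoroacetic acid with its two oxygens in exchanged roles. Three bonds form and two break, all written as one reaction step that passes one saddle point. The drawing lists these changes and leaves their sequence open, and this discussion leaves it open too.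

What does it cost to reach that saddle point? Each number in a solvent rests on single points at the gas-phase geometries, in electronic energy at B3LYP-D3(BJ)/def2-SVP, and is set against the gas phase; the barrier is counted from the complex of the two partners; up to 0.5 kcal/mol counts as about the same. The calculation assigns this oxygen transfer a barrier of 14.3 kcal/mol in the gas phase. In the conductor-like model acetonitrile lowers the barrier by 4.5 kcal/mol and toluene lowers it by 2.4 kcal/mol. In SMD acetonitrile lowers the barrier by 4.3 kcal/mol and toluene lowers it by 2.3 kcal/mol. Which of the two continuum models is used, the conductor-like one or SMD, moves the barrier by no more than 0.5 kcal/mol for either solvent. The trifluoromethyl group stays on C1 and the methyl group stays on C2 from one side of the reaction to the other. By charge is meant the IAO charge. The named atoms are, as drawn, the alkene carbons C2 and C4, the carbonyl carbon C1, the oxygens O3, O5 and O8 and the hydrogen H5; at them C4-O5, C2-O5 and H5-O3 form, O5-H5 and O5-O8 break, C4-C2 drops to a single bond, O8-C1 rises to a double bond and C1-O3 drops to a single bond. Signs aside, the named atoms bear about as much charge at the transition state as at the reactant end of the path. In every 100 steps computed alike whose named atoms bear about as much charge, signs aside, at the transition state, acetonitrile in the conductor-like model lowers the barrier in 47, raises it in 18 and leaves it about the same in 35: this step belongs to the 47 with the lower barrier; in SMD acetonitrile lowers this step's barrier.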